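The trifluoromethyl member: `C=C/[CH:5]=[N+:7](/C)[O-:6].FC(F)(F)[C:9]#[N:3]>>C=C[C@@H:5]1[N:7](C)[O:6][C:9](C(F)(F)F)=[N:3]1`. The oxazol-2-yl member: `C=C/[CH:5]=[N+:7](/C)[O-:6].c1coc([C:9]#[N:3])n1>>C=C[C@@H:5]1[N:7](C)[O:6][C:9](c2ncco2)=[N:3]1`. Read from left to right, both reactions drawn here are of one class: each is a 1,3-dipolar cycloaddition of a nitrone to a cyano group.

One change separates the two structures: the group on C9. The trifluoromethyl member has a trifluoromethyl group there; the oxazol-2-yl member has an oxazol-2-yl ring, a five-membered ring with one oxygen and one nitrogen, attached through the carbon that lies between those two atoms. C9 is the carbon of the cyano group, triple-bonded to N3. The other molecule is one and the same nitrone in both members: C5 carries a hydrogen and a vinyl group and is double-bonded to N7; N7 bears a methyl group and O6, with a formal positive charge on N7 and a formal negative charge on O6. In both members two bonds form, C5-N3 and O6-C9, and none breaks as drawn. C5-N7 drops to a single bond, and N3-C9 drops to a double bond. That places the changed group directly on an atom that gains a bond. Each product is a five-membered ring running C5, N7, O6, C9, N3, with no formal charges left, and it carries the vinyl group on C5, the methyl group on N7 and the varied group on C9.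

The two barriers have the same kind of zero: the separated molecules; the geometries come from the gas phase for both media; the barriers are given in electronic energy, all of them at B3LYP-D3(BJ)/def2-SVP; gaps of 1.0 kcal/mol or less are left uncalled. The trifluoromethyl member's barrier stands at 5.5 kcal/mol and the oxazol-2-yl member's at 11.6 kcal/mol in the gas phase, a gap of 6.1 kcal/mol with the trifluoromethyl member as the lower. For the trifluoromethyl member the barrier in a conductor-like polarizable continuum model of toluene is 5.9 kcal/mol, for the oxazol-2-yl member it is 12.2 kcal/mol; between the two lies a gap of 6.3 kcal/mol, the trifluoromethyl member being the lower. Between the gas phase and the conductor-like model of toluene the two barriers move by +0.4 kcal/mol (the trifluoromethyl member) and +0.6 kcal/mol (the oxazol-2-yl member); the gap, the oxazol-2-yl member's barrier less the trifluoromethyl member's, goes from +6.1 kcal/mol to +6.3 kcal/mol: a move of 0.2 kcal/mol. Taking the counted pairs of the class together, 36 pairs of 31 reactions, barriers move by 2.2 kcal/mol in the median, gaps by 0.5 kcal/mol, each taken without its sign; in eight of ten pairs the gap moves by 1.5 kcal/mol at most; the order that is called in the gas phase, in 26 pairs, stands in the conductor-like model of toluene in 23, is turned round in none and is too close to call in 3; the count takes in this pair too. Turning to a further pair of the class, the estimate of the gap in the conductor-like model of toluene is the gap in the gas phase, to within 1.5 kcal/mol in eight cases of ten; against a gap's 0.5 kcal/mol, a barrier's own median move is 2.2 kcal/mol: twice as much or more; none of these numbers says how accurate the continuum model is. Worked on this pair: a move of 0.2 kcal/mol, within the allowance of 1.5 kcal/mol; the pair's order holds: the trifluoromethyl member has the lower barrier in the gas phase and in the conductor-like model of toluene.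

How often such an estimate holds was counted on some computed cases of the class; for further cases it may hold less often.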